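`C[C:8]#[N+:2][CH2-:6].CC(C)[C:3]#[CH:7]>>CC(C)[C:3]1=[CH:7][CH2:6][N:2]=[C:8]1C`

`C[C:8]#[N+:2][CH2-:6].CC[C:3]#[CH:7]>>CC[C:3]1=[CH:7][CH2:6][N:2]=[C:8]1C`

The pair shown is made of two reactions of a single class: each time, from left to right as drawn, a 1,3-dipolar cycloaddition of a nitrile ylide to an alkyne.

Both reactions have the same nitrile ylide on the left-hand side: its methylene end C6 is bonded to N2, and N2 is triply bonded to C8. Beside it stands a terminal alkyne, with C3 triply bonded to C7. The right-hand side of each reaction is a single molecule with a five-membered ring that contains one nitrogen atom. C8-C3 and C6-C7 form, and these new bonds close the ring through C3, C7, C6, N2 and C8. C3-C7 drops to a double bond, and the carbon-nitrogen triple bond of the ylide becomes a double bond. No atom pair loses its bond entirely. The one changed group is the substituent on C3: an isopropyl group in the isopropyl member, an ethyl group in the ethyl member. On the left-hand side it sits on the alkyne carbon C3, an atom whose bonds change; on the right-hand side it sits on that same atom, now a ring carbon bonded to C8 and doubly bonded to C7.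

Which member has the lower, that is the more negative, reaction energy is said only for differences above 1.0 kcal/mol; gas phase and electronic energy are common to the four reaction energies; a reaction energy is, for both members, the difference between the separate, relaxed molecules of the two sides, left-hand side subtracted from right-hand side; the four numbers rest on the structures optimised at B3LYP-D3(BJ)/def2-SVP. The isopropyl member's reaction energy at B3LYP/def2-SVP amounts to -85.4 kcal/mol, the ethyl member's to -86.6 kcal/mol; the ethyl member's reaction energy is the lower of the two, by 1.2 kcal/mol. The reaction energies at B3LYP-D3(BJ)/def2-SVP are -92.8 kcal/mol (the isopropyl member) and -93.1 kcal/mol (the ethyl member), 0.3 kcal/mol from each other: no lower member is named. The difference, the ethyl member's reaction energy less the isopropyl member's, is what a formal exchange would cost or give: the ethyl member's reaction forwards together with the isopropyl member's backwards. The step from B3LYP/def2-SVP to B3LYP-D3(BJ)/def2-SVP changes the reaction energy of the isopropyl member by -7.4 kcal/mol and that of the ethyl member by -6.5 kcal/mol; the difference reads -1.2 kcal/mol at B3LYP/def2-SVP and -0.3 kcal/mol at B3LYP-D3(BJ)/def2-SVP and so changes by 0.9 kcal/mol. From 305 reactions of this class 330 pairs were formed and counted: one reaction energy shifts by 7.0 kcal/mol and a pair's difference by 0.7 kcal/mol (median sizes); in eight pairs out of ten the difference changes by 1.4 kcal/mol at most; a lower member can be named at B3LYP/def2-SVP in 218 pairs: at B3LYP-D3(BJ)/def2-SVP the same member is lower in 161, the other in 1, and the call is too close in 56; the pairs counted for the class include this pair. On a further pair from this class, no correction is applied: the difference at B3LYP/def2-SVP is taken over at B3LYP-D3(BJ)/def2-SVP, and eight times out of ten that misses by 1.4 kcal/mol or less; the lower member stays the lower in 161 of 218 pairs that can be ranked; for a single reaction energy the median shift is 7.0 kcal/mol: at least twice a difference's 0.7 kcal/mol; agreement between the two settings is counted; the accuracy of either level is a separate matter. This pair: a change of 0.9 kcal/mol in the difference, within the 1.4 kcal/mol that covers eight pairs in ten; and a ranking is possible at B3LYP/def2-SVP (the ethyl member lower) but not at B3LYP-D3(BJ)/def2-SVP.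

How often such an estimate holds was counted on some computed cases of the class; for further cases it may hold less often.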